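Bonds to make and break, by label, for this step: `CC[C:6]#[N+:5][CH2-:9].C[C:8](C(F)F)=[O:7]>>CC[C:6]1=[N:5][CH2:9][O:7][C@@:8]1(C)C(F)F`.

The step drawn here, read from left to right, is a 1,3-dipolar cycloaddition of a nitrile ylide to a carbonyl group.

C6-C8 and C9-O7 are the two new bonds on the product side: C6-C8 joins a carbon of the ylide to the carbonyl carbon of the ketone, and C9-O7 joins the ylide's methylene end to the carbonyl oxygen. The drawing breaks no bond outright. C8-O7 drops to a single bond, and the carbon-nitrogen triple bond at C6 is drawn as a double bond on the product side. The left partner is a nitrile ylide, neutral overall: N5 bears the formal positive charge, C9 bears the formal negative charge, and C6 bears an ethyl group. The right partner is a ketone with C8 as its carbonyl carbon and O7 as its oxygen, and C8 bears a methyl group and a difluoromethyl group. The product is one neutral molecule with a five-membered ring made of three carbons, one nitrogen and one oxygen. Both formal charges of the ylide are gone from the drawing. C8 is a stereocentre on the product side, drawn with a single configuration.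

The geometries, the harmonic frequencies and the energies all come from one level, B3LYP-D3(BJ)/def2-SVP in the gas phase; each reaction energy is the difference between the separate, relaxed molecules of the two sides: what the product side has, less what the reactant side has; in this class two molecules become one. In electronic energy the reaction energy is -59.3 kcal/mol, with zero-point energy -53.6 kcal/mol: this step's correction comes to +5.7 kcal/mol. The correction is a change in zero-point energy, the energy that every vibration keeps even at absolute zero: two molecules end as one, so free motion has turned into further vibrations, and the product side holds more zero-point energy. Taking every class together, over 22,029 computed steps in which two molecules become one, none larger than 28 non-hydrogen atoms, the middle one of the corrections is +4.5 kcal/mol; four in five stay between +3.4 kcal/mol and +5.6 kcal/mol; so a step of no known class is estimated by its electronic reaction energy plus 4.5 kcal/mol, with 1.1 kcal/mol as the margin. That margin comes from the classes counted, most of them cycloadditions, and holds less often outside them. The 51 steps counted for this class have their median correction at +6.0 kcal/mol, and four in five of the corrections lie between +5.6 kcal/mol and +6.6 kcal/mol; the step told here stands inside that range. To estimate the reaction energy with zero-point energy of a further step of this class, add 6.0 kcal/mol to its electronic reaction energy and allow 0.6 kcal/mol, that range's farthest reach from its median; the two margins come from how far the corrections scatter; the error of the level itself is in neither. Worked on this step, the rule by the count of molecules gives -54.8 kcal/mol; computed: -53.6 kcal/mol; 1.2 kcal/mol apart, outside the count's margin of 1.1 kcal/mol. Worked with the class's median, -59.3 kcal/mol plus 6.0 kcal/mol comes to -53.3 kcal/mol, 0.3 kcal/mol from the computed -53.6 kcal/mol, inside the class's margin of 0.6 kcal/mol; here the class's rule comes nearer.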